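Question: what happens in the step `C[C:1](/[N:9]=[CH:4]\N)=[C:5](N)N>>C[C:1]1=[N:9][CH:4](N)[C:5]1(N)N`, read from its structures, and what barrier does the calculation give for it?

Answer: the reactant carries a methyl group on C1, two amino groups on C5, and an amino group and a hydrogen on C4. In this step a carbon-carbon bond forms, a carbon-nitrogen single bond becomes a double bond, a carbon-carbon double bond becomes a single bond and a carbon-nitrogen double bond becomes a single bond; the steps of its class, steps that start from one molecule, taken from a public data set and computed anew, all share this pattern of bonds between the same elements. The class takes in which changing bonds share an atom and leaves out all else in a structure; in size the members go up to 10 non-hydrogen atoms.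

The reactant `C[C:1](/[N:9]=[CH:4]\N)=[C:5](N)N` is an open chain of four reacting atoms, running C5, C1, N9, C4, and it carries formal charges on none of them. Two double bonds, C5-C1 and C4-N9, stand on either side of the single bond C1-N9, and N9 is bonded to just C1 and C4. C5 and C4, the two ends of this chain, are joined in the step: the bond C5-C4 forms. In the same step C5-C1 drops to a single bond, C4-N9 drops to a single bond, and C1-N9 rises to a double bond. At the saddle point the reacting atoms form a ring of four atoms. New in the product `C[C:1]1=[N:9][CH:4](N)[C:5]1(N)N` is a four-membered ring, in which C5 bears two amino groups, C4 an amino group and a hydrogen, C1 the methyl group, and N9 just its two ring bonds.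

Both barriers are electronic energies in the gas phase, counted from the minimum at the reactant end of the path, on geometries from B3LYP-D3(BJ)/def2-SVP. Between M06-2X/def2-TZVP and ωB97M-V/def2-TZVP this step's barrier moves by -2.8 kcal/mol: from 59.0 kcal/mol to 56.2 kcal/mol. The 289 steps of its class computed alike show -2.1 kcal/mol in the median for that change, eight of ten between -2.8 kcal/mol and -1.5 kcal/mol: this step lies at the lower edge of that span. The barrier at ωB97M-V/def2-TZVP of a next step computed alike is estimated by its barrier at M06-2X/def2-TZVP with the class's median added, give or take 0.7 kcal/mol: of the steps counted, eight of ten or more bear that out. 2.8 kcal/mol is this step's miss with nothing added, 0.7 kcal/mol its miss with the median added (59.0 kcal/mol gives 56.9 kcal/mol, against 56.2 kcal/mol at ωB97M-V/def2-TZVP); the second is within the allowance. This step belongs to the 289 steps counted.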